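Let us start with what is drawn on the board. The first molecule is `CC(C)(C)OC(=O)[CH:6]=[N+:4]=[N-:1]`: C6 carries one hydrogen and the tert-butyl ester group, and it is joined through N4 to the terminal nitrogen N1, with a formal positive charge on N4 and a negative one on N1. The second molecule is `CS[CH:5]=[CH2:9]`: C5 bears the methylthio group, and C9 is the methylene end. In the product `CS[C@@H:5]1[N:1]=[N:4][C@H:6](C(=O)OC(C)(C)C)[CH2:9]1` we find two new bonds: C6-C9 forms, and N1-C5 forms. The ring of the product has five members, with the ester group on C6 and the methylthio group on C5.

What would one say from the structures alone? The forecaster reasoned, mistakenly, that the ester group would make the diazo carbon the receiving end of its molecule; even in a diazo ester that carbon is the nucleophilic end. It reasoned that the sulfur lone pair should push electron density onto the methylene end of the alkene. On those premises the forecaster judged the two partners well paired, and it expected this pairing to keep the climb within reach. It also thought that some conjugation between ester and diazo unit would have to be given up on the way. For the overall energy, the forecaster argued that two new sigma bonds should outweigh the lost alkene pi bond. It expected the loss of ester conjugation to take something back from that.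

Now we need an energy, and we fix our convention once: unless something else is named, an energy here is an electronic energy at ωB97M-V/def2-TZVP on geometries from B3LYP-D3(BJ)/def2-SVP in the gas phase, and a barrier is counted from the separated molecules. For this saddle point, where the reacting atoms form a ring of five, we obtain a 17.4 kcal/mol barrier in electronic energy above the separated molecules at ωB97M-V/def2-TZVP//B3LYP-D3(BJ)/def2-SVP in the gas phase. The blind forecast of 17.0 kcal/mol for the barrier in electronic energy above the separated molecules at ωB97M-V/def2-TZVP//B3LYP-D3(BJ)/def2-SVP in the gas phase lies 0.4 kcal/mol under the calculated value and counts as a hit. On the energy of the whole step: the blind forecast of -34.0 kcal/mol for the reaction energy in electronic energy between the separate, relaxed molecules of the two sides at ωB97M-V/def2-TZVP//B3LYP-D3(BJ)/def2-SVP in the gas phase lies 0.2 kcal/mol under the calculated value and counts as a hit.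

From where do we count? The two partners can form a complex, and from that starting point the calculation gives a 23.2 kcal/mol barrier in electronic energy above the complex of the two partners at ωB97M-V/def2-TZVP//B3LYP-D3(BJ)/def2-SVP in the gas phase. On the geometry's own level we can set the two zeros against each other: counted from the complex of the two partners the barrier in electronic energy at B3LYP-D3(BJ)/def2-SVP in the gas phase is 8.6 kcal/mol higher than counted from the separated molecules. The depth of the complex is no sharp number here: in a double-zeta basis close partners borrow each other's basis functions, and that lowers both the complex and the transition state by a few kcal/mol against the separated molecules.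

Next we keep the geometries and change the level. Keeping the structures of the saddle point and of the minima on both sides as B3LYP-D3(BJ)/def2-SVP gave them, the barrier in electronic energy above the separated molecules in the gas phase is 12.3 kcal/mol at B3LYP-D3(BJ)/def2-SVP, 20.8 kcal/mol at B3LYP/6-31G(d), 16.6 kcal/mol at M06-2X/6-311+G(d,p), 11.7 kcal/mol at PBE0-D3(BJ)/def2-SVP and 17.4 kcal/mol at ωB97M-V/def2-TZVP. Each can be set against the geometry's own level, one at a time. In electronic energy in the gas phase, the change from B3LYP-D3(BJ)/def2-SVP to B3LYP/6-31G(d)//B3LYP-D3(BJ)/def2-SVP raises the barrier, counted from the separated molecules, by 8.5 kcal/mol. In electronic energy in the gas phase, the change from B3LYP-D3(BJ)/def2-SVP to M06-2X/6-311+G(d,p)//B3LYP-D3(BJ)/def2-SVP raises the barrier, counted from the separated molecules, by 4.3 kcal/mol. In electronic energy in the gas phase, the change from B3LYP-D3(BJ)/def2-SVP to PBE0-D3(BJ)/def2-SVP//B3LYP-D3(BJ)/def2-SVP moves the barrier, counted from the separated molecules, by 0.5 kcal/mol, which counts as about the same.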